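How close can somebody come to this barrier and to the position of the proton from the structures alone?

Let us take that slowly, beginning with what the forecaster had. It saw the structures, the bonds that change, the level, the medium and what was asked, and it saw no number of the calculation.

The step as drawn is this: `COc1cc(OC)c2c(C)c(/[CH:10]=[N:6]\c3ccc(F)cc3)oc2c1Br.O=[C:7]([C@@H]1CCC[N:1]1[C:4]1=[CH:9]CCCC1)[OH:11]>>COc1cc(OC)c2c(C)c([C@H:10]([NH:6]c3ccc(F)cc3)[C@@H:9]3CCCC/[C:4]3=[N+:1]3/CCC[C@H]3[C:7](=O)[O-:11])oc2c1Br`

Read left to right, the step is an addition of a proline enamine to an imine.

Read the structures with me. In the substrate, C10 is double-bonded to N6, and N6 carries a para-fluorophenyl ring. In the enamine, C9 is double-bonded to C4, and both atoms belong to a six-membered ring. C4 carries N1, which belongs to a five-membered ring. That ring bears a carboxylic acid whose carbon is C7, and H11 is bonded to its O11. In the product, C10-C9 is a new bond, N6-H11 forms and H11-O11 breaks. C4-C9 drops to a single bond, N1-C4 rises to a double bond and C10-N6 drops to a single bond. N1 bears a formal positive charge and O11 a formal negative one.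

Now the forecaster's reasoning. The forecaster reasoned that separating the charges would be costly, so the proton should move within the transition state. It thought N6 would become far more basic as C10 came under attack. It expected both H11-O11 and N6-H11 to be stretched, with the proton somewhat past the centre toward N6. For the barrier, the forecaster thought the enamine would be electron rich and the acid would strongly activate the imine. It expected attraction between the two partners to recover much of the cost. The forecaster reasoned that separating the charges would keep the barrier positive.

Now we can turn to the calculation. OrbMol v2, a neural network potential, gave the geometries and energies. Read electronic energy, gas phase, counted from the separated molecules, where nothing else is named.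

The calculation assigns this step a barrier that comes to 3.7 kcal/mol. The blind forecast of 6.0 kcal/mol for the barrier lies 2.3 kcal/mol over the calculated value. Only one starting conformer was followed.

For the new carbon-carbon bond, the optimised structures give C10-C9 measuring 1.57 Å at the product end of the path, beside C10-C9 measuring 2.27 Å at the transition state. Bond orders are Wiberg's, from GFN2-xTB. The saddle point has a C10-C9 bond order of 0.29 at the transition state. Around the enamine unit we find a C4-C9 bond order of 1.39 and an N1-C4 bond order of 1.34. At the imine and the acid group stand a C10-N6 bond order of 1.38 and an O11-C7 bond order of 1.41.

The proton comes next. On the nitrogen side the saddle point has an N6-H11 bond order of 0.72. The two distances for this bond are N6-H11 measuring 1.02 Å at the product end of the path and N6-H11 measuring 1.08 Å at the transition state. The forecast of 1.20 Å for N6-H11 is 0.12 Å longer than the calculated value.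

The oxygen side shows an H11-O11 bond order of 0.17. Its two distances are H11-O11 measuring 0.99 Å at the reactant end of the path and H11-O11 measuring 1.49 Å at the transition state. The forecast of 1.30 Å for H11-O11 is 0.19 Å shorter than the calculated value. The potential's training target was ωB97M-V/def2-TZVPD, which it reproduces approximately. The numbers include one correction fitted to DFT on like steps: the energy of the saddle point was lowered by three tenths of a kcal/mol.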